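Look at what sits on the reacting atoms of the two partners, `CC(=O)O[C:3]([CH:2]=[CH2:5])=[CH2:1]` and `CC/[CH:6]=[N:9]/C`. On the diene, C3 carries an acetoxy group through its oxygen, and C1 is the methylene end right next to it. C2 carries a hydrogen, and C5 is the other methylene end, joined to C2. On the imine, C6 carries the ethyl group and a hydrogen, N9 carries a methyl group, and a double bond joins the two.

Which end of the diene meets which end of the imine? You have two choices. In the para paths C5-C6 and C1-N9 form, as in `CC(=O)O[C:3]([CH:2]=[CH2:5])=[CH2:1].CC/[CH:6]=[N:9]/C>>CC[C@H:6]1[CH2:5][CH:2]=[C:3](OC(C)=O)[CH2:1][N:9]1C`. In the meta paths C1-C6 and C5-N9 form, as in `CC(=O)O[C:3]([CH:2]=[CH2:5])=[CH2:1].CC/[CH:6]=[N:9]/C>>CC[C@@H:6]1[CH2:1][C:3](OC(C)=O)=[CH:2][CH2:5][N:9]1C`. Either way C6-N9, C1-C3 and C2-C5 drop to single bonds, C2-C3 rises to a double bond, and the product carries a six-membered ring. Each regiochemistry comes in an exo and an endo form, named for the ethyl group, and that makes four paths from the same two molecules.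

What would a forecaster make of this from the drawing alone? The forecaster reasoned that the oxygen on C3 would donate a lone pair into the diene. It reasoned that C1 would then be the most nucleophilic carbon of the diene. The forecaster thought that C6 would be the electrophilic end of the imine and that N9 would be its nucleophilic end. The forecaster expected that C1 would reach toward C6 and that C5 would pair with N9. It argued that the para pair would have mismatched polarity and that this mismatch would raise the barrier. The forecaster thought that the endo form should suffer because the ethyl group would press on the acetoxy-bearing region. It expected that exo would have the edge within each regiochemistry and that this gap would be smaller than the regiochemical one. The forecaster expected that the barriers would rise from exo meta to endo meta to exo para to endo para.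

Unless something else is named, an energy here is an electronic energy at ωB97M-V/def2-TZVP on geometries from B3LYP-D3(BJ)/def2-SVP in the gas phase and a barrier is counted from the separated molecules. Turning to the four barriers, the blind forecast that the barriers would rise in the order the exo meta path, the endo meta path, the exo para path and the endo para path does not hold: in rising order of the barrier in electronic energy above the separated molecules at ωB97M-V/def2-TZVP//B3LYP-D3(BJ)/def2-SVP in the gas phase: the exo meta path, 21.6 kcal/mol; the exo para path, 24.0 kcal/mol; the endo meta path, 25.5 kcal/mol; the endo para path, 27.1 kcal/mol.

So what do the four transition states look like? Take the exo meta path. Its saddle point shows C1-C6 at 2.70 Å and C5-N9 at 1.85 Å at the transition state of the exo meta path. How far have the bonds come? The bond orders are of Wiberg's kind, in the IAO basis, at B3LYP-D3(BJ)/def2-SVP, and on average the two forming bonds stand at 36% of their change in bond order at the transition state of the exo meta path. Between the two forming bonds, at the transition state of the exo meta path, C5-N9 is further along than C1-C6. The transition state of the exo meta path is early.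

Now turn to the exo para path, where C5 meets C6 and N9 meets C1. The saddle point there has C5-C6 at 2.44 Å and C1-N9 at 1.94 Å at the transition state of the exo para path. On average the two forming bonds stand at 38% of their change in bond order. Comparing the two forming bonds here, at the transition state of the exo para path, C1-N9 is further along than C5-C6, and the transition state of the exo para path is early.

What about the endo meta path? Its saddle point has C1-C6 at 2.23 Å and C5-N9 at 2.03 Å at the transition state of the endo meta path, and on average the two forming bonds stand at 40% of their change in bond order. The transition state of the endo meta path is central.

That leaves the endo para path. Here the saddle point has C5-C6 at 2.22 Å and C1-N9 at 2.06 Å at the transition state of the endo para path. On average the two forming bonds stand at 40% of their change in bond order. For this structure, at the transition state of the endo para path, C1-N9 and C5-C6 are about equally far along, and the transition state of the endo para path is central.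

Which of the two exo regiochemistries does the calculation favour? The exo meta path is favoured over the exo para path, of the paths computed, and the barrier in electronic energy above the separated molecules at ωB97M-V/def2-TZVP//B3LYP-D3(BJ)/def2-SVP in the gas phase of the exo para path lies 2.4 kcal/mol above that of the exo meta path.

How evenly do the two new bonds develop across the set? In rising order of the synchronicity at the transition state: the exo meta path, 0.54; the exo para path, 0.73; the endo meta path, 0.92, and the endo para path, 0.94, about the same.

And what about the products? In rising order of the reaction energy in electronic energy between the separate, relaxed molecules of the two sides at ωB97M-V/def2-TZVP//B3LYP-D3(BJ)/def2-SVP in the gas phase: the endo meta path, -35.2 kcal/mol, and the exo meta path, -35.2 kcal/mol, and the endo para path, -34.7 kcal/mol, and the exo para path, -34.7 kcal/mol, about the same.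

For comparison, the exo meta path shows a barrier of 16.0 kcal/mol in electronic energy above the separated molecules at B3LYP-D3(BJ)/def2-SVP in the gas phase on the exo meta path. The exo para path shows a barrier of 19.0 kcal/mol in electronic energy above the separated molecules at B3LYP-D3(BJ)/def2-SVP in the gas phase on the exo para path.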